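`CC[C:9]#[N+:6][S-:8].C[C:7](C)=[CH:5]CC#N>>CC[C:9]1=[N:6][S:8][C:7](C)(C)[C@H:5]1CC#N`

`N#CC[C:9]#[N+:6][S-:8].C[C:7](C)=[CH:5]CC#N>>C[C:7]1(C)[S:8][N:6]=[C:9](CC#N)[C@H:5]1CC#N`

The pair shown is made of two reactions of a single class: from left to right as drawn, a 1,3-dipolar cycloaddition of a nitrile sulfide to an alkene each time.

Notes to self on this pair. Same in both reactions: the alkene on the left-hand side, with its C5-C7 double bond, two methyl groups on C7, and on C5 a hydrogen and a chain ending in a cyano group. Its partner on the left is a nitrile sulfide, with C9 triple-bonded to N6, N6 bonded to S8, a formal plus charge on N6 and a formal minus charge on S8. The right-hand side of each reaction is one neutral molecule with a five-membered ring. Going round that ring, the atoms run C9, N6, S8, C7, C5. Two bonds are new on the right: C9-C5 and S8-C7. C5-C7 drops to a single bond. C9-N6 is drawn triple on the left and double on the right. The change between the reactions is the group on C9: an ethyl group in the ethyl member, a cyanomethyl group in the cyanomethyl member. On both sides it is bonded directly to C9, an atom whose bonds change. Each group has a methylene on C9; one atom off C9, the ethyl member has a methyl group and the cyanomethyl member a cyano group.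

One definition serves both members: right-hand side less left-hand side, taken between the separate, relaxed molecules of the two sides; reactants and products keep the structures optimised at B3LYP-D3(BJ)/def2-SVP, at whichever level their energy is computed; the four reaction energies are electronic energies, computed for the gas phase; lower means further towards the negative; at 1.0 kcal/mol or less apart, two reaction energies are too close to call.

The reaction energies at B3LYP-D3(BJ)/def2-SVP are -42.9 kcal/mol (the ethyl member) and -50.3 kcal/mol (the cyanomethyl member); the difference comes to 7.4 kcal/mol, and the lower value belongs to the cyanomethyl member.

At B3LYP-D3(BJ)/def2-TZVP, -38.1 kcal/mol is computed as the reaction energy of the ethyl member, -46.4 kcal/mol as that of the cyanomethyl member: a difference of 8.3 kcal/mol, and the cyanomethyl member lies lower.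

Run the cyanomethyl member's reaction forwards and the ethyl member's backwards, on paper: the energy of that exchange is the cyanomethyl member's reaction energy less the ethyl member's.

Putting B3LYP-D3(BJ)/def2-TZVP in place of B3LYP-D3(BJ)/def2-SVP shifts the ethyl member's reaction energy by +4.8 kcal/mol and the cyanomethyl member's by +3.9 kcal/mol; the difference between the two changes by 0.9 kcal/mol, from -7.4 kcal/mol to -8.3 kcal/mol.

Within the class (1,131 counted pairs from 621 reactions), this change of level shifts a reaction energy by 3.6 kcal/mol and the difference within a pair by 0.5 kcal/mol, median sizes; in eight pairs out of ten the difference changes by at most 1.1 kcal/mol; ranking is possible at B3LYP-D3(BJ)/def2-SVP for 879 pairs: at B3LYP-D3(BJ)/def2-TZVP the ranking comes out the same in 820, opposite in none, too close to call in 59; this pair was itself counted.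

Looking ahead to the next pair of this class, the difference at B3LYP-D3(BJ)/def2-TZVP can be put equal to the one at B3LYP-D3(BJ)/def2-SVP, a rule that is off by 1.1 kcal/mol or less eight times out of ten; the ranking is kept in 820 of 879 ranked pairs; single reaction energies are shifted at least twice as much, 3.6 kcal/mol against 0.5 kcal/mol in the median; what is measured is the change of level, not the error of either level.

The rule, applied to this pair, misses by 0.9 kcal/mol, within the 1.1 kcal/mol allowed; the ranking is the same both times: the cyanomethyl member lies lower at B3LYP-D3(BJ)/def2-SVP and at B3LYP-D3(BJ)/def2-TZVP.

How often such an estimate holds was counted on some computed cases of the class; for further cases it may hold less often.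

With the geometries unchanged, a better level, ωB97M-V/def2-TZVP, gives reaction energies of -49.3 kcal/mol for the ethyl member and -57.8 kcal/mol for the cyanomethyl member.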